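Take the bonds that have to be made and broken, named by their labelled atoms, in this reaction: `O=[c:1]1[o:9][n:5][c:2](-[c:7]2ccc(-c3c(F)c(F)c(F)c(F)c3F)nc2)[o:4]1>>O=[C:1]=[O:9].Fc1c(F)c(F)c(-c2cc[c:7]([N:5]=[C:2]=[O:4])cn2)c(F)c1F`. As drawn, from left to right, this step is a loss of carbon dioxide from a dioxazolone to an isocyanate (the Lossen type).

What do you have on the left? One molecule, with a five-membered ring of C1, O9, N5, C2 and O4, closed by the bond from O4 back to C1. C1 is bonded to both ring oxygens, O9 and O4, and it also carries an exocyclic carbonyl oxygen with no label. N5 is bonded to O9 and stands in a double bond to C2. C2 is the ring carbon with the substituent: it is bonded to O4 and to C7. And what is C7? It is a carbon of a pyridine ring, with one unsubstituted carbon between it and the ring nitrogen. The pyridine carbon para to C7, next to that nitrogen, carries a pentafluorophenyl group. No hydrogen stands on any labelled atom.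

How many bonds change? One forms, three break, and two rise to a double bond. Start at C7. C7-C2 breaks, and C7-N5 forms: the pyridine carbon that held C2 now holds N5. What happens to the five-membered ring? N5-O9 breaks, and C1-O4 breaks, so the ring is gone and its atoms part into two fragments. In one fragment, O9-C1 rises to a double bond, and C1 now bears two double bonds to oxygen: this is the carbon dioxide. In the other, C2-O4 rises to a double bond, and C2 keeps its double bond to N5: this is the isocyanate, on the pyridine ring that still carries its pentafluorophenyl group.

B3LYP-D3(BJ)/def2-SVP for energies, geometries and harmonic frequencies alike, an ideal gas at 298.15 K and 1 atm; in this class one molecule passes through the saddle point, and barriers count from the reactant at its lowest located minimum. A Gibbs free energy of activation adds to the electronic barrier the changes in zero-point energy, thermal enthalpy and, times minus the temperature, entropy. 42.3 kcal/mol in electronic energy, 37.8 kcal/mol in free energy: a correction of -4.5 kcal/mol. One molecule keeps its translation and nearly all its rotation: the entropy term alone comes to -2.1 kcal/mol. Four in five of 233 counted reactions of the class show a correction from -4.8 kcal/mol to -3.7 kcal/mol, median -4.2 kcal/mol; here it lies inside that range. Among these reactions a correction of -4.2 kcal/mol brought the electronic barrier to the one in free energy, within a margin of 0.6 kcal/mol, in at least four cases in five. Here: 42.3 kcal/mol less 4.2 kcal/mol leaves 38.1 kcal/mol, against 37.8 kcal/mol computed: 0.3 kcal/mol apart, inside the margin.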